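On seeing the structures, the forecaster thought of a group transfer through a ring, in which a carbon-hydrogen bond of a saturated hydrocarbon is split across the two ends of a conjugated chain. What has to be settled before anything else is who brings which atom: partner A is `C[CH3:3]`, which bears C3 and H3, and partner B is `C=[C:2]=[N:5][C:1](N)=[O:8]`, which bears C1, C2, N5 and O8. As drawn, C3-C2 forms, O8-H3 forms and C3-H3 breaks, and the reacting atoms C3, H3, O8, C1, N5 and C2 close a ring of six at the transition state.

The forecaster reasoned that a strong and unpolarised bond to hydrogen would have to be stretched at heavy cost before the new bonds could give anything back. It reasoned that the hydrocarbon offers no pi system to ease the way, so the barrier should be very costly despite a reactive acceptor. The forecaster pictured the hydrogen already far on its way to oxygen at the saddle point, and it expected the new carbon-carbon contact to be still long. The forecaster concluded that making and breaking would both be partly done, so the transition state should sit centrally between the two ends.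

How many stages does the path have? In the calculation, the path runs in one stage. What then are the distances at its top? For the carbon-carbon contact the optimised saddle point has C3-C2 at 2.09 Å at the transition state, on the way to C3-C2 at 1.51 Å at the product end of the path. On that length, the blind forecast of 2.20 Å for C3-C2 at the transition state was 0.11 Å too long, which counts as a hit. Where is the hydrogen? The same structure shows O8-H3 at 1.32 Å and C3-H3 at 1.31 Å. The forecast of 1.30 Å for O8-H3 was 0.02 Å too short, which counts as a hit. What moves in the mode that carries the system over the top? The saddle point has a single imaginary frequency of 1319i cm-1; of the stretching of the three forming and breaking bonds in the imaginary mode, O8-H3 makes up 54%, and of the stretching of the three forming and breaking bonds in the imaginary mode, C3-H3 makes up 44%.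

Distances alone do not say how far a bond has come, and a scale is needed: the bond orders are of Wiberg's kind, in the IAO basis and the charges are IAO charges, at B3LYP-D3(BJ)/def2-SVP. Bond by bond, C3-C2 stands at 40% of its change in bond order at the transition state, O8-H3 stands at 43% of its change in bond order and C3-H3 stands at 52% of its change in bond order. Over all of them, on average the three forming and breaking bonds stand at 45% of their change in bond order. As to the place of the saddle point on the path, the blind forecast that the transition state would be central holds: the saddle point is central.

What does the climb cost, and counted from where? The convention comes ahead of any value: energies are given in electronic energy at ωB97M-V/def2-TZVP//B3LYP-D3(BJ)/def2-SVP in the gas phase, unless something else is named, and a barrier is counted from the separated molecules. How does the cost divide between the two molecules? At the level of the geometry, the 27.2 kcal/mol of electronic energy to distort partner A, the 31.8 kcal/mol of electronic energy to distort partner B and the electronic interaction energy of -19.8 kcal/mol between them add up to the barrier of 39.2 kcal/mol in electronic energy above the separated molecules at B3LYP-D3(BJ)/def2-SVP in the gas phase. Does charge pass between them? By the same analysis, partner A has given up 0.20 e of charge at the transition state. What remains is the height with the energy refined on that geometry, for which the calculation gives a barrier in electronic energy above the separated molecules at ωB97M-V/def2-TZVP//B3LYP-D3(BJ)/def2-SVP in the gas phase that comes to 44.1 kcal/mol. Against this value, the blind forecast of 55.0 kcal/mol for the barrier in electronic energy above the separated molecules at ωB97M-V/def2-TZVP//B3LYP-D3(BJ)/def2-SVP in the gas phase was 10.9 kcal/mol too high.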